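`CC[C:6](=O)[O:8]/[C:4](C)=[N:3]/c1ccncc1`

Only one group differs between these two molecules, and it stands on N3. It is 4-pyridyl in `CC[C:6](=O)[O:8]/[C:4](C)=[N:3]/c1ccncc1` and benzyl in `CC[C:6](=O)[O:8]/[C:4](C)=[N:3]/Cc1ccccc1`. In the 4-pyridyl member a carbon of a six-membered ring holding one nitrogen is bonded straight to N3; in the benzyl member a methylene carbon stands between N3 and a six-membered ring of carbon atoms. Everything else in the two molecules is the same.

What happens to the atoms around that group? Both members run the same drawn step, `CC[C:6](=O)[O:8]/[C:4](C)=[N:3]/c1ccncc1>>CC[C:6](=O)[N:3](c1ccncc1)[C:4](C)=[O:8]` and `CC[C:6](=O)[O:8]/[C:4](C)=[N:3]/Cc1ccccc1>>CC[C:6](=O)[N:3](Cc1ccccc1)[C:4](C)=[O:8]`. In each reactant C6 is bonded to O8, O8 to C4, and C4 to N3 by a double bond. The carbonyl carbon C6 moves from O8 to N3: N3-C6 forms and O8-C6 breaks, in the same step, while C4-O8 rises to a double bond and C4-N3 drops to a single bond. The varied group sits on an atom that gains a bond.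

What does the exchange of groups do to the barrier? Unless something else is named, barriers are counted from the reactant at its lowest located minimum and given in electronic energy, in the gas phase, at ωB97M-V/def2-TZVP//B3LYP-D3(BJ)/def2-SVP. Going from the benzyl member to the 4-pyridyl member raises the barrier in electronic energy above the reactant at its lowest located minimum at ωB97M-V/def2-TZVP//B3LYP-D3(BJ)/def2-SVP in the gas phase by 2.2 kcal/mol, from 18.9 kcal/mol to 21.1 kcal/mol. A second pair of barriers comes from the optimised structures' own energies: the barrier in electronic energy above the reactant at its lowest located minimum at B3LYP-D3(BJ)/def2-SVP in the gas phase for the benzyl member, 17.3 kcal/mol, and that for the 4-pyridyl member, 18.3 kcal/mol, are about the same.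

Where do the two transition states differ? The group stands on N3. The bond to ask about now is N3-C6, the new bond at that atom. N3-C6 at the transition state of the 4-pyridyl member, 1.93 Å, is longer than that bond at the transition state of the benzyl member, 1.89 Å.

And what of O8-C6, the bond that breaks on the other side of C6? O8-C6 at the transition state of the 4-pyridyl member, 1.80 Å, is longer than that bond at the transition state of the benzyl member, 1.73 Å.

Lengths are one measure of a transition state, bond orders another. The bond orders are of Wiberg's kind, in the IAO basis, at B3LYP-D3(BJ)/def2-SVP. How much of its change in bond order has each member made at that point, and how evenly do the bonds change? The two members are about the same in the mean share of their change in bond order that the two forming and breaking bonds have made and the synchronicity, all at the transition state. Along the path, the transition state is central in both members.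

Where does each step end? N3 then carries the varied group and two carbonyl groups, in `CC[C:6](=O)[N:3]([C:4](C)=[O:8])c1ccncc1` and in `CC[C:6](=O)[N:3](Cc1ccccc1)[C:4](C)=[O:8]`, and C4 has its double bond to O8. The reaction energy in electronic energy between the reactant and the product, each at its lowest located minimum at ωB97M-V/def2-TZVP//B3LYP-D3(BJ)/def2-SVP in the gas phase for the 4-pyridyl member, -10.0 kcal/mol, is higher than that for the benzyl member, -16.0 kcal/mol.

One question is left for the pair. Does the O8-C6 distance at the transition state go along with the barrier here?

In this pair the lower barrier in electronic energy above the reactant at its lowest located minimum at ωB97M-V/def2-TZVP//B3LYP-D3(BJ)/def2-SVP in the gas phase goes with the shorter O8-C6 distance at the transition state.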